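How far along its path does the saddle point lie when this ring gives up carbon dioxide, and does this case go with the others of its class?

Good question, and the place to begin is with what stands on the reacting atoms, read straight off the drawing: `COC(=O)c1ccc(-c2ccc(-[c:5]3[n:6][s:7][c:9](=O)[o:1]3)o2)cc1>>COC(=O)c1ccc(-c2ccc([C:5]#[N+:6][S-:7])o2)cc1.O=[C:9]=[O:1]`. C5 carries a furan ring, joined through a carbon next to the furan oxygen. The carbon on the other side of that oxygen bears a benzene ring, and the benzene carries a methyl ester group at the position opposite the furan. C9 bears a carbonyl oxygen, which has no label. N6, S7 and O1 carry no group at all, and each is bonded to its two ring neighbours alone. No hydrogen sits on any of these atoms.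

The step drawn here, read from left to right, is a loss of carbon dioxide from a 1,3,4-oxathiazol-2-one to a nitrile sulfide.

Now look at the heterocycle itself. It has five ring atoms, three of them heteroatoms. Walk round it: C5 is joined to N6, N6 to S7, S7 to C9, C9 to O1, and O1 closes the ring at C5.

Two bonds break in this step, C5-O1 and S7-C9, and both are ring bonds. Nothing forms between atoms that were apart in the reactant. Cut the ring at those two places and you have two molecules. One holds O1, C9 and the carbonyl oxygen, and it leaves as carbon dioxide, with C9 now bonded to its two oxygens alone. C9-O1 rises to a double bond there, and the carbonyl oxygen stays on C9 throughout. The other molecule keeps C5, N6 and S7 as a chain on the furan. C5 ends with two neighbours, the furan carbon and N6, and C5-N6 rises to a triple bond as drawn. S7 ends with a single neighbour, N6. In the drawn product N6 has a formal positive charge and S7 a formal negative charge. The furan, the benzene ring and the methyl ester group are drawn alike on both sides of the arrow, and the furan stays bonded to C5 throughout.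

Counted from the minimum at the reactant end of the path, the energies are electronic, at B3LYP-D3(BJ)/def2-SVP in the gas phase; how far a bond has come is measured by the share made of its change in Wiberg bond order from end to end of the path. 35.2 kcal/mol is the barrier, +7.7 kcal/mol the reaction energy. The saddle point in numbers: C5-O1 2.03 Å (bond order 0.28) and S7-C9 2.22 Å (bond order 0.51). At the saddle point the two breaking bonds have come 62% of their way on the mean; its class, 44 steps computed alike, has a median of 62%, with eight of ten from 61% to 63%: this step lies at that median. Up to a reaction energy of +8.6 kcal/mol, their median, these steps make up the less uphill half, with saddle points at a median of 62%; the other half at 62%: within a point of each other: in this class the two halves do not part; this step is of the less uphill half. Over 87 classes computed alike the classes' saddle points lie at a median of 27% in the most downhill third of the classes, by their median reaction energies (-107.9 kcal/mol to -31.5 kcal/mol), of 39% in the middle third and of 51% in the third at the uphill end (-9.5 kcal/mol to +39.7 kcal/mol); this step's class, at +8.6 kcal/mol, stands in the last third; for related steps textbooks know this direction, the more downhill the earlier the saddle point, as the Hammond postulate. Over the steps of this step's class the bond in C5-O1's place is the further along at the saddle point in 100 of every 100, the one in S7-C9's place in 0; in 0 the two are level or no call can be made; in this step C5-O1 is the further along. A next step of this step's class has one point to allow for around the class's median: eight of ten or more of its steps keep within that. With the geometries unchanged, a better level, ωB97M-V/def2-TZVP, gives this step a barrier of 43.6 kcal/mol and a reaction energy of +17.9 kcal/mol. At ωB97M-V/def2-TZVP the median reaction energy for this step's class would be about +18 kcal/mol in place of +8.6 kcal/mol.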